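Start with the drawing: `C[C@:6]1([CH:1]=O)[CH:2]=[CH:5][CH:9]=[C:3]1c1ccco1>>C[C:6]1=[CH:2][CH:5]=[CH:9][C@@:3]1(c1ccco1)[CH:1]=O`. The ring has five carbons and two double bonds. C6 is its one saturated carbon, and it carries a methyl group and a formyl group, whose carbon is C1. Next door sits C3, a ring carbon in a double bond, and it carries the furan ring. C2, C5 and C9 each carry one hydrogen.

Now compare the two sides. C1-C3 forms and C1-C6 breaks, so the formyl group ends up on the carbon that holds the furan ring, while the methyl group stays on C6. Around the ring, C6-C2 rises to a double bond, C3-C9 drops to a single bond, C9-C5 rises to a double bond and C5-C2 drops to a single bond.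

As drawn, from left to right, this step is a [1,5]-sigmatropic shift of an acyl group around a cyclopentadiene ring.

Anyone who wants to use this compound has plain questions. How high is the pass for moving the formyl group from C6 to C3? How much does that number depend on the level chosen? And where does the product stand against the reactant?

The saddle point and the minima on both sides were optimised at B3LYP-D3(BJ)/def2-SVP in the gas phase. Unless something else is named, an energy here is an electronic energy at B3LYP-D3(BJ)/def2-SVP in the gas phase and a barrier is counted from the reactant at its lowest located minimum.

On those structures the calculation finds a barrier that comes to 29.0 kcal/mol in electronic energy above the reactant at its lowest located minimum at B3LYP-D3(BJ)/def2-SVP in the gas phase. A single point on the optimised structures yields a barrier that comes to 28.5 kcal/mol in electronic energy above the reactant at its lowest located minimum at B3LYP/def2-SVP//B3LYP-D3(BJ)/def2-SVP in the gas phase. Changing the basis set brings a barrier that comes to 29.2 kcal/mol in electronic energy above the reactant at its lowest located minimum at B3LYP/6-31G(d)//B3LYP-D3(BJ)/def2-SVP in the gas phase. Another single point, with a different functional, gives a barrier that comes to 29.6 kcal/mol in electronic energy above the reactant at its lowest located minimum at M06-2X/6-31G(d)//B3LYP-D3(BJ)/def2-SVP in the gas phase.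

Now the product side. The optimised structures give a reaction energy of 8.8 kcal/mol in electronic energy between the reactant and the product, each at its lowest located minimum at B3LYP-D3(BJ)/def2-SVP in the gas phase. The first single point has a reaction energy of 8.6 kcal/mol in electronic energy between the reactant and the product, each at its lowest located minimum at B3LYP/def2-SVP//B3LYP-D3(BJ)/def2-SVP in the gas phase. The second has a reaction energy of 9.2 kcal/mol in electronic energy between the reactant and the product, each at its lowest located minimum at B3LYP/6-31G(d)//B3LYP-D3(BJ)/def2-SVP in the gas phase. The third has a reaction energy of 8.2 kcal/mol in electronic energy between the reactant and the product, each at its lowest located minimum at M06-2X/6-31G(d)//B3LYP-D3(BJ)/def2-SVP in the gas phase.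

How far does each single-point barrier stand from the one at the level of the geometry? Taking the levels in the same order, from B3LYP-D3(BJ)/def2-SVP to B3LYP/def2-SVP//B3LYP-D3(BJ)/def2-SVP the barrier, counted from the reactant at its lowest located minimum, moves by 0.5 kcal/mol: the two values count as about the same; both barriers are in electronic energy in the gas phase. Next, from B3LYP-D3(BJ)/def2-SVP to B3LYP/6-31G(d)//B3LYP-D3(BJ)/def2-SVP the barrier, counted from the reactant at its lowest located minimum, moves by 0.2 kcal/mol: the two values count as about the same; both barriers are in electronic energy in the gas phase. Finally, from B3LYP-D3(BJ)/def2-SVP to M06-2X/6-31G(d)//B3LYP-D3(BJ)/def2-SVP the barrier, counted from the reactant at its lowest located minimum, moves by 0.6 kcal/mol: the two values count as about the same; both barriers are in electronic energy in the gas phase.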